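The bonds to be made in `CCC(C)=[C:2]=[O:7].O=[C:8]=[CH:3]Br>>CC/C(C)=[C:2]1\[O:7][C:8](=O)[C@H:3]1Br` are C3-C2 and C8-O7, and no bond breaks outright. The step drawn here, read from left to right, is a [2+2] cycloaddition of two ketenes to a 4-alkylidene beta-lactone (the diketene type).

The ketene `CCC(C)=[C:2]=[O:7]` carries a methyl group and an ethyl group on its terminal carbon, an unlabelled atom doubly bonded to C2. C2 is in turn doubly bonded to O7 and bears no hydrogen. The ketene `O=[C:8]=[CH:3]Br` has C8 as its central carbon, doubly bonded to an unlabelled oxygen atom on one side and to C3 on the other. C3 carries one hydrogen atom and one bromine atom.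

Four atoms react: C2 and O7 from one ketene, C3 and C8 from the other. C3, the carbon with the bromine, bonds to C2, the central carbon of the other ketene. C8 bonds to O7, the oxygen of that same ketene. C2-O7 drops to a single bond, and C3-C8 drops to a single bond. The double bond from C2 to the carbon with the methyl and ethyl groups stands on both sides of the arrow, as does the double bond from C8 to its unlabelled oxygen.

New in the product `CC/C(C)=[C:2]1\[O:7][C:8](=O)[C@H:3]1Br` is a four-membered ring of C2, O7, C8 and C3, with O7 as its one ring oxygen. C2 now bears the exocyclic double bond, drawn with a defined geometry, and C8 bears the carbonyl oxygen. C3, drawn as a defined stereocentre, bears the hydrogen and the bromine.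

Gas phase, electronic energies, barriers from the separated molecules; the geometries come from B3LYP-D3(BJ)/def2-SVP. This step's barrier is 23.8 kcal/mol at B3LYP/def2-SVP and 18.0 kcal/mol at B3LYP-D3(BJ)/def2-SVP: it moves by -5.8 kcal/mol. For that change the class's median is -6.1 kcal/mol over 266 steps computed alike; eight of ten lie between -7.6 kcal/mol and -4.8 kcal/mol; this step lies inside that span. In eight of ten or more of these steps the class's median, added to the barrier at B3LYP/def2-SVP, gave the barrier at B3LYP-D3(BJ)/def2-SVP to within 1.5 kcal/mol: on a next step of the class computed alike allow for that much. This step's own sum, 17.7 kcal/mol, misses its barrier at B3LYP-D3(BJ)/def2-SVP by 0.3 kcal/mol: within the allowance.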